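I look at the reactant first: `N/[C:4]([C:3](=O)[CH2:2]O)=[CH:1]/O`. C4 carries the amino group and is double-bonded to C1. C1 carries a hydroxyl group and one hydrogen. C4 is also bonded to C3, the ketone carbon. C3 holds C2, a methylene carbon with its own hydroxyl group. I count four labelled carbons, and they are the reacting atoms.

Now the product of channel 1: `N[C:4](=[C:3]=O)[CH:1](O)[CH2:2]O`. I set it beside the reactant. C2-C3 breaks. C2-C1 forms. C3 keeps its oxygen and is drawn double-bonded to C4, and C4-C1 drops from a double to a single bond. C1 has four different neighbours in the product, so it is a stereocentre.

The product of channel 2 is `N[C:4](=[C:3]=O)[C@H:1](O)[CH2:2]O`. I find the same atoms and the same two bonds exchanged. Channel 2 writes a configuration at C1, and channel 1 writes none. That is all that differs as drawn: the two channels are one and the same reaction, which gives both enantiomers. Any gap between their numbers comes only from the shapes of the structures computed, not from the hand or stereo mark drawn. In both channels the reacting atoms form a ring of four at the transition state.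

What would one expect from this? The forecaster reasoned that the reactant has no stereocentre and only achiral groups. It thought that the hydroxymethyl carbon could reach the enol carbon from either side of the double bond. The two transition states should then be mirror images, with identical energies in principle. The forecaster argued that only a different arrangement of the hydroxyl and amino groups could separate the two barriers. It expected that separation to be tiny.

I go to the saddle points. I need a measure of change: bond orders are Wiberg bond orders in the IAO basis, at B3LYP-D3(BJ)/def2-SVP on the data set's geometries. I take the common ground in one step: the two channels are about the same in the mean share of their change in bond order that the two forming and breaking bonds have made and the share of its change in bond order that C2-C1 has made, all at the transition state. On where the saddle points sit: the transition state is central in both channels. Next I ask about the breaking bond. The calculation gives this: the share of its change in bond order that C2-C3 has made at the transition state of channel 2, 50%, is smaller than that at the transition state of channel 1, 60%. Then I ask how evenly the four changing bonds share the work, and the synchronicity at the transition state of channel 2, 0.80, is larger than that at the transition state of channel 1, 0.69.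

Now I need energies, and a convention comes with them: barriers are counted from the reactant as the data set optimised it on its own; unless something else is named they are given in electronic energy, in the gas phase, at B3LYP-D3/TZVP. The energies are the RGD1 data set's own, at B3LYP-D3/TZVP; the set assigned each saddle point to its reaction with a trained classifier and reports no path followed from any of them at a DFT level; bond orders and charges are ours, at B3LYP-D3(BJ)/def2-SVP on the data set's geometries.

I check the reaction energies: the reaction energy in electronic energy at B3LYP-D3/TZVP in the gas phase (between the molecules of the two sides, each as the data set optimised it on its own) on channel 1, 14.4 kcal/mol, and that on channel 2, 14.4 kcal/mol, are about the same.

Now the barriers. On their sizes: the blind forecast that the two barriers would come out about the same does not hold for the structures computed: the barrier in electronic energy at B3LYP-D3/TZVP in the gas phase (above the reactant as the data set optimised it on its own) on channel 2, 74.0 kcal/mol, is lower than that on channel 1, 80.4 kcal/mol. Mirror images do have identical energies, so these two saddle points differ in shape and are not mirror images of each other. The calculation finds that the barrier in electronic energy at B3LYP-D3/TZVP in the gas phase (above the reactant as the data set optimised it on its own) of channel 2 lies 6.4 kcal/mol below that of channel 1. On the size of that separation: the blind forecast of 0.4 kcal/mol for the gap between the two barriers in electronic energy at B3LYP-D3/TZVP in the gas phase (above the reactant as the data set optimised it on its own) came out 6.0 kcal/mol too small. I close with the ranking: the saddle point of channel 2 lies below that of channel 1, of the channels that the data set holds from this reactant, but this ranks two structures computed for the same reaction and is not a choice between products.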